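I read the drawing: `c1cncc([C:4]#[N+:8][N-:9][C:1]2=[C:2]([CH3:3])CCC2)c1>>c1cncc(/[CH:4]=[N:8]/[N:9]=[C:1]2/CCC[C:2]2=[CH2:3])c1`.

C4 carries the pyridine ring and is triple-bonded to N8. N8 bears the formal plus charge. N9 bears the formal minus charge and is bonded to C1, a ring carbon. That ring has five carbon atoms. C1 is double-bonded to C2, and C2 carries the methyl group C3. H3 sits on that methyl group, and C4 holds no hydrogen yet.

Now I compare the two ends. H3-C3 breaks and H3-C4 forms. N8-C4 drops to a double bond. C1-N9 rises to a double bond. C2-C1 drops to a single bond. C3-C2 rises to a double bond.

The step drawn here, read from left to right, is a [1,6] shift of hydrogen from a methyl group, cis to the dipole on the far carbon of the vinyl group, to the nitrile carbon of an N-vinyl nitrile imine, giving an azine. This shift is one of two rival steps of this nitrile imine, and this calculation does not show it to beat the other, ring closure to a 4H-pyrazole.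

I have the bonds, and now I want a height. How high is the saddle point? What happens to that figure when I switch from one kind of energy to another? And from which point do I count?

I fix my terms: energies are given in electronic energy at ωB97M-V/def2-TZVP//B3LYP-D3(BJ)/def2-SVP in the gas phase and a barrier is counted from the reactant at its lowest located minimum, unless something else is named. The saddle point stands at a barrier of 25.4 kcal/mol in electronic energy above the reactant at its lowest located minimum at ωB97M-V/def2-TZVP//B3LYP-D3(BJ)/def2-SVP in the gas phase. I take that as my reference and go through the other kinds of energy one at a time.

Zero-point vibration is the next term I include. With it, I write down a barrier of 22.9 kcal/mol in electronic energy with zero-point energy above the reactant at its lowest located minimum at ωB97M-V/def2-TZVP//B3LYP-D3(BJ)/def2-SVP in the gas phase. The calculation arrives at a barrier of 21.9 kcal/mol in enthalpy above the reactant at its lowest located minimum at ωB97M-V/def2-TZVP//B3LYP-D3(BJ)/def2-SVP in the gas phase. Then I turn to free energy, with every mode treated as harmonic. Here I note a barrier of 25.4 kcal/mol in free energy (harmonic, 1 atm) above the reactant at its lowest located minimum at ωB97M-V/def2-TZVP//B3LYP-D3(BJ)/def2-SVP in the gas phase. The low modes are the next thing I change. I record a barrier of 24.5 kcal/mol in free energy (low modes after Grimme, 1 atm) above the reactant at its lowest located minimum at ωB97M-V/def2-TZVP//B3LYP-D3(BJ)/def2-SVP in the gas phase.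

One choice remains. A standard state fixes the pressure or concentration at which each species is counted when its free energy is quoted. I now switch from a pressure to a concentration. The harmonic treatment comes to a barrier of 25.4 kcal/mol in free energy (harmonic, 1 M) above the reactant at its lowest located minimum at ωB97M-V/def2-TZVP//B3LYP-D3(BJ)/def2-SVP in the gas phase. The treatment of low modes comes to a barrier of 24.5 kcal/mol in free energy (low modes after Grimme, 1 M) above the reactant at its lowest located minimum at ωB97M-V/def2-TZVP//B3LYP-D3(BJ)/def2-SVP in the gas phase.

Now the starting point. This step involves one molecule, with no second partner and no complex to count from. The minimum at the reactant end of the path is a starting point of its own. The saddle point has a barrier of 23.1 kcal/mol in electronic energy above the minimum at the reactant end of the path at ωB97M-V/def2-TZVP//B3LYP-D3(BJ)/def2-SVP in the gas phase.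

Where does the step lead? It leads to `C=C1CCC/C1=N/N=C/c1cccnc1`. I find a -24.1 kcal/mol reaction energy in electronic energy between the minima at the two ends of the path at B3LYP-D3(BJ)/def2-SVP in the gas phase. The step has a -31.6 kcal/mol reaction energy in electronic energy between the minima at the two ends of the path at ωB97M-V/def2-TZVP//B3LYP-D3(BJ)/def2-SVP in the gas phase.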